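What can I read off this step's drawing, atom by atom?

Let us take it slowly, starting with the drawing itself: `C[C:4]#[N+:2][C-:6](c1cccc(Cl)c1)[CH:5]=[CH2:7]>>C[C:4]1=[N:2][C:6](c2cccc(Cl)c2)=[CH:5][CH2:7]1`. The step drawn here, read from left to right, is a 1,5-electrocyclisation of a C-vinyl nitrile ylide.

Begin with the groups on the reacting atoms. The molecule on the left is an open chain of five reacting atoms, from C4 through N2, C6 and C5 to C7. C4 bears a methyl group and is triply bonded to N2. N2 carries the formal positive charge, and C6 carries the formal negative charge. C6 bears a chlorophenyl group, with the chlorine meta to the point of attachment, and also the vinyl group made up of C5 and C7. C7 is the open methylene end of that vinyl group.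

The molecule on the right is one neutral species with a five-membered ring that contains one nitrogen atom. One new bond appears on this side: C4-C7 forms, joining the carbon with the methyl group to the methylene end. No connection between two atoms is gone from the drawing. C4-N2 is drawn triple on the left and double on the right. C5-C7 drops to a single bond, and C6-C5 rises to a double bond. Both formal charges are absent on the right.

A reaction energy here is the product side's energy less the reactant side's, taken between the reactant and the product, each at its lowest located minimum; the level is B3LYP-D3(BJ)/def2-SVP in the gas phase, for geometries and harmonic frequencies too; throughout this class one molecule becomes another; free energies are for ideal gases at 298.15 K, each species at 1 atm. This step's reaction energy is -42.9 kcal/mol in electronic energy and -39.4 kcal/mol in free energy: a correction of +3.5 kcal/mol. Zero-point energy and thermal enthalpy give +0.9 kcal/mol of the correction, the entropy term +2.6 kcal/mol. Over all 14,077 computed steps in which one molecule becomes another, whatever their class, none larger than 26 non-hydrogen atoms, around a median of 0.0 kcal/mol, four in five of the corrections lie from -1.7 kcal/mol to +2.8 kcal/mol; where no class is known, nothing is added to the electronic reaction energy; keep a margin of 2.8 kcal/mol. Within the class, over 99 counted steps, the correction has its median at +3.4 kcal/mol; +2.6 kcal/mol to +4.0 kcal/mol holds four of five; this step lies inside that range. On a further step of the class the estimate of the reaction energy in free energy is its electronic reaction energy plus 3.4 kcal/mol, give or take 0.8 kcal/mol (how far that range reaches from its median); neither margin says how accurate a reaction energy is at this level: each measures the spread of the correction. Worked on this step, the rule by the count of molecules keeps -42.9 kcal/mol; computed: -39.4 kcal/mol; 3.5 kcal/mol apart, outside the count's margin of 2.8 kcal/mol. With the class's median instead, -42.9 kcal/mol plus 3.4 kcal/mol makes -39.5 kcal/mol, 0.1 kcal/mol away from the computed -39.4 kcal/mol, inside the class's margin of 0.8 kcal/mol; on this step the class's rule is the closer of the two. B3LYP-D3(BJ)/def2-SVP puts this step's electronic reaction energy too high: on the same geometries ωB97M-V/def2-TZVP gives -52.2 kcal/mol.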